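How large is the barrier for taking this ring hydrogen from carbon to nitrogen in two kinds of calculation, and what should I allow for on a next step of its kind?

Start with the drawing, `C[C@]1(C#N)[NH:4][CH2:8]1>>C[C@]1(C#N)[NH2+:4][CH-:8]1`: the ring carbon bonded to both N4 and C8 carries a methyl group and a cyano group. In this step a hydrogen-nitrogen bond forms and a carbon-hydrogen bond breaks; the steps of its class, steps that start from one molecule, taken from two public data sets and computed anew, all share this pattern of bonds between the same elements. The sorting looks at the changing bonds and at which of them share an atom, at nothing beyond in the molecule; the members hold up to 9 non-hydrogen atoms.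

The reactant is a saturated three-membered ring made of N4, C8 and that carbon. Each reacting atom has the substituted carbon as its second ring neighbour, and the methyl and cyano groups stand one atom away from both N4 and C8. N4 bears one hydrogen and no formal charge. C8 is a ring methylene carbon, and H8 is one of its two hydrogens. N4 and C8 are bonded to each other in the ring, and H8 passes from one to the other: C8-H8 breaks and N4-H8 forms. What is new in the product sits on these two atoms: N4 now bears two hydrogens, the former H8 among them, and a formal positive charge, while C8 bears one hydrogen and a formal negative charge.

Geometries from B3LYP-D3(BJ)/def2-SVP; on them electronic energies in the gas phase, barriers from the minimum at the reactant end of the path. -0.4 kcal/mol: by so much this step's barrier moves from B3LYP/def2-SVP, 69.9 kcal/mol, to B3LYP-D3(BJ)/def2-SVP, 69.5 kcal/mol. Its class, 223 steps computed alike, has a median of -0.2 kcal/mol for that change, with eight of ten from -0.6 kcal/mol to +0.2 kcal/mol: this step lies inside that span. A small median move, -0.2 kcal/mol: the allowance is what to mind; for a next step of this class computed alike, add the class's median to its barrier at B3LYP/def2-SVP and allow 0.4 kcal/mol either way for the barrier at B3LYP-D3(BJ)/def2-SVP: the sum lay that near in eight of ten or more of the steps counted. Left as it stands, this step's 69.9 kcal/mol at B3LYP/def2-SVP lies 0.4 kcal/mol from its barrier at B3LYP-D3(BJ)/def2-SVP; with the median added the sum reads 69.7 kcal/mol and misses by 0.2 kcal/mol: within the allowance. This step belongs to the 223 steps counted.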